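`C1CN(C[C@@H]1[NH:7][N:3]1[CH2:5][CH2:2][O:1][CH2:4][CH2:6]1)c1ncc(cc1)-n1c(c2c(cn1)cc(-c1ccc(cc1)Cl)cc2)=O`

A phthalazinone core, a benzene ring fused to a diazine ring that holds a carbonyl group, carries a para-chlorophenyl group on its benzene ring. The diazine nitrogen beside the carbonyl carbon is bonded to a pyridine ring, and that pyridine carries a pyrrolidine, joined through the pyrrolidine nitrogen at the carbon beside the pyridine nitrogen. A pyrrolidine carbon bears the amine N7, and N7 is bonded directly to N3 of a morpholine ring.

`C1CN(C[C@@H]1[NH:7][N:3]1[CH2:5][CH2:2][O:1][CH2:4][CH2:6]1)c1ncc(cc1)-n1c(c2c(cn1)cc(-c1ccc(cc1)Cl)cc2)=O`

The moving part is the morpholine ring, C6-C4-O1-C2-C5-N3, with O1 and N3 at opposite ends and the carbon pairs C2-C5 and C4-C6 between them. What happens here is a morpholine ring moving out of its chair. N7 on N3 is axial in the starting chair. From the chair the ring moves to a twist-boat. The pyrrolidine, the pyridine and the phthalazinone lie outside the moving atoms. OrbMol v2 (a neural network potential) gave both energies and geometries.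

The forecast began from the ring itself, reasoning that its short carbon-oxygen bonds and a hydrogen-free O1 made eclipsing cheaper than in a cyclohexane, and that N3 was flatter and softer than a carbon. From this the forecaster took an unsubstituted morpholine to have a barrier somewhat below the cyclohexane value and a twist-boat well above its best chair. It then noted that the start here was the less favoured chair, which already paid for gauche contacts between N7 and the axial hydrogens near C2 and C4, while gaining some relief from repulsion between the lone pairs of the adjacent nitrogens. Leaving this chair was judged to release part of that strain, and both the barrier and the end point were taken to fall a little relative to the parent ring. In the twist-boat, the forecaster reasoned, N7 could sit pseudo-equatorial and N3 could adjust its pyramid to hold the lone pairs roughly perpendicular, while the hydrogen on N7 might lean toward O1 for a weak contact. The pyrrolidine, the pyridine and the distant aromatic rings were treated as spectators, attached through the flexible N7 link and able to add only small relaxation. On these grounds it committed to figures for both the barrier and the twist-boat, each a little under those of the parent ring.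

Along the path the ring atoms keep all their bonds, and start and end are drawn alike. Barriers count from the first minimum, as gas-phase electronic energy. The path from the chair passes through a saddle point 9.2 kcal/mol above the start. The path was traced from one initial conformer. For the barrier the forecast stood at 9.5 kcal/mol, 0.3 kcal/mol too high. Counted from the start, the final form is 3.7 kcal/mol higher. The guess of 5.0 kcal/mol for the end minus the start came out 1.3 kcal/mol too high. The end form faces a barrier of 5.5 kcal/mol for the way back. Two descriptors follow the ring along the path. At the top of the barrier the ring's puckering amplitude comes to 0.54 Å; it is 0.55 Å in the chair and 0.76 Å in the twist-boat. In the chair the angle sum at N3 is about 335°, at the top of the barrier 332°, in the twist-boat about 335°. The other chair lies beyond this step and was not calculated. Whether this chair is the lower of the two was not computed. The potential imitates ωB97M-V/def2-TZVPD.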